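I begin with what the forecaster could see. It had the structures, the bonds that change, the level and the medium. It had no number of the calculation: no energy, no length, no bond order. I stand in the same place for a moment and look at the drawing.

The step as drawn is `FC(F)(F)[C@H:9]([CH:5]=[CH2:6])[CH2:1][C:2](C(F)(F)F)=[CH2:4]>>FC(F)(F)/[CH:9]=[CH:5]\[CH2:6][CH2:4][C:2](C(F)(F)F)=[CH2:1]`.

The step drawn here, read from left to right, is a Cope rearrangement.

I read the reactant as a chain of six carbons: C6, C5, C9, C1, C2, C4. There is a double bond at each end of that chain, one between C6 and C5 and one between C2 and C4. C9 carries a trifluoromethyl group and a hydrogen. C2 carries the other trifluoromethyl group. C1 is a plain methylene between C9 and C2. C6 and C4 are the two terminal methylene carbons.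

Now the changes. C9-C1 breaks. C6-C4 forms. C5-C9 rises to a double bond, and C1-C2 rises to a double bond. C6-C5 drops to a single bond, and C2-C4 drops to a single bond. The reacting atoms form a ring of six atoms. In the product the new double bond at C9 is drawn cis, with the trifluoromethyl group and C6 on one side of it.

Now I follow the forecaster. The forecaster reasoned that the cis product would force the trifluoromethyl group on C9 into a pseudoaxial position. It thought that position would cost energy and push the barrier up. The forecaster argued that the group on C2 would act mainly by induction. It reasoned that neither group would give the conjugative help that could lower the barrier much. It expected a barrier above the parent value.

The forecaster thought the group on C2 would tighten the two partial bonds somewhat. The forecaster judged the bond strengths on the two sides of the reaction to be comparable. It reasoned that such a balance would give a symmetric transition state. It expected the breaking C9-C1 and the forming C6-C4 to have similar lengths, with the forming bond marginally longer. It expected the position of the saddle point to be central.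

I leave the forecast there and turn to the calculation. I fix the convention for the energies: the level is ωB97M-V/def2-TZVP//B3LYP-D3(BJ)/def2-SVP in the gas phase, the energies are given in electronic energy and a barrier is counted from the reactant at its lowest located minimum, unless something else is named.

I want to know that the top of the path is a true saddle. The optimised structure has a single imaginary frequency of 537i cm-1.

Now the height of the climb. The calculation gives a 39.1 kcal/mol barrier at ωB97M-V/def2-TZVP//B3LYP-D3(BJ)/def2-SVP in the gas phase, in electronic energy, above the reactant at its lowest located minimum.

The blind forecast of 35.0 kcal/mol for the barrier in electronic energy above the reactant at its lowest located minimum at ωB97M-V/def2-TZVP//B3LYP-D3(BJ)/def2-SVP in the gas phase lies 4.1 kcal/mol under the calculated value.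

Next I take the breaking bond. The path opens with C9-C1 at 1.56 Å at the reactant end of the path. The saddle point has C9-C1 at 2.05 Å at the transition state.

The forecast of 2.00 Å for C9-C1 is 0.05 Å shorter than the calculated value and counts as a hit.

For the forming bond I look at the other end of the path, with C6-C4 at 1.55 Å at the product end of the path. The saddle point holds C6-C4 at 2.04 Å at the transition state.

The forecast of 2.05 Å for C6-C4 is 0.01 Å longer than the calculated value and counts as a hit.

I need one more convention for the electrons: by bond order is meant the Wiberg bond order in the IAO basis, by charge the IAO charge, at B3LYP-D3(BJ)/def2-SVP.

The two partial bonds come out as C6-C4 with a bond order of 0.49 at the transition state and C9-C1 with a bond order of 0.49. On the C9 side of the ring I find C5-C9 with a bond order of 1.38 and C6-C5 with a bond order of 1.44. On the C2 side I find C1-C2 with a bond order of 1.39 and C2-C4 with a bond order of 1.39.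

I check two carbons for charge. The reactant end has -0.15 e on C9 at the reactant end of the path, and the saddle point has -0.18 e on C9 at the transition state. The same two points give -0.27 e on C6 at the reactant end of the path and -0.25 e on C6 at the transition state.

What does the path look like as a whole? Along the path the bonds change in one stage.

That leaves the last question, how far the step has come at the saddle point. C6-C4 has covered 51% of the way to its product bond order at the transition state, and C9-C1 has covered 49% of the way to its product bond order. The imaginary mode offers a second measure. Of the stretching of the two forming and breaking bonds in the imaginary mode, C6-C4 makes up 52%. On average the two forming and breaking bonds stand at 50% of their change in bond order at the transition state.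

The blind forecast that the transition state would be central holds: the saddle point is central.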